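`C[c:5]1[n:1][n:2][cH:11][n:3][n:10]1.Cl[C:8]#[CH:6]`

The methyl group sits on C5 and a hydrogen on C11, the two carbons of a six-membered ring whose other four atoms are the nitrogens N1, N2, N3 and N10; on the alkyne, chlorine sits on C8 and hydrogen on C6. The step as drawn is `C[c:5]1[n:1][n:2][cH:11][n:3][n:10]1.Cl[C:8]#[CH:6]>>C[C@@:5]12[N:1]=[N:2][C@@H:11]([N:3]=[N:10]1)[C:8](Cl)=[CH:6]2`. As drawn, from left to right, this step is a Diels-Alder reaction of an azine with an alkyne. Two bonds form: C5-C6 joins the methyl-bearing ring carbon to the hydrogen-bearing alkyne carbon, and C11-C8 joins the ring carbon with the hydrogen to the chlorine-bearing alkyne carbon. C6-C8 is a triple bond in the alkyne and a double bond in the product. In the ring, C5-N1, C5-N10, N2-C11 and N3-C11 each drop to a single bond, while N1-N2 and N10-N3 each rise to a double bond. The product is a cage: C5 and C11 are now bridged three ways, by the two nitrogen-nitrogen double bonds and by the new carbon-carbon double bond, and each of these two bridgehead carbons bears four single bonds. Gas phase, electronic energies, barriers from the separated molecules; the geometries come from B3LYP-D3(BJ)/def2-SVP. 15.7 kcal/mol at B3LYP-D3(BJ)/def2-SVP, 18.1 kcal/mol at B3LYP-D3(BJ)/def2-TZVP: this step's barrier moves by +2.4 kcal/mol between the two. The class's own record, 182 steps computed alike: a median move of +3.0 kcal/mol, eight of ten from +2.5 kcal/mol to +4.0 kcal/mol: this step lies under the lower end of that span. For a next step of this class computed alike, add the class's median to its barrier at B3LYP-D3(BJ)/def2-SVP and allow 1.0 kcal/mol either way for the barrier at B3LYP-D3(BJ)/def2-TZVP: in the class itself that held for eight of ten or more of the steps. On this step itself the barrier at B3LYP-D3(BJ)/def2-SVP lies 2.4 kcal/mol from the one at B3LYP-D3(BJ)/def2-TZVP; the median added brings it to 18.7 kcal/mol, 0.6 kcal/mol away: within the allowance; that allowance is the span's longer side from the median: a step can lie beyond the end nearer the median and within the allowance. None of the 182 steps counted is this step.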